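Which end of this dipole bonds to which carbon of the alkyne, and how high is the barrier each way?

That is a good question, and we can begin with the drawings alone. The first partner is `C[N+:3](=[CH2:9])[N-:6]C(=O)C(F)(F)F`. Its C9 is a bare methylene end, double-bonded to N3, and N3 carries a methyl group and a formal positive charge. Next to N3 sits N6, with a formal negative charge and the trifluoroacetyl group. The second partner is `C[C:1]#[C:4]CC#N`. Its triple bond joins C1, which bears a methyl group, to C4, which bears a cyanomethyl group. Each partner has two different reacting ends, so two pairings are possible.

Path 2 joins the molecules like this: `C[N+:3](=[CH2:9])[N-:6]C(=O)C(F)(F)F.C[C:1]#[C:4]CC#N>>C[N:3]1[CH2:9][C:4](CC#N)=[C:1](C)[N:6]1C(=O)C(F)(F)F`. There C9-C4 forms and N6-C1 forms. Path 1 takes the alkyne the other way round: `C[N+:3](=[CH2:9])[N-:6]C(=O)C(F)(F)F.C[C:1]#[C:4]CC#N>>C[N:3]1[CH2:9][C:1](C)=[C:4](CC#N)[N:6]1C(=O)C(F)(F)F`. Here C9-C1 forms and N6-C4 forms. Either way the product is a five-membered ring. On each path C9-N3 drops to a single bond, and the carbon-carbon triple bond ends up as a double bond.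

Now, what would one guess from these groups alone? The forecaster mistook C9 for the nucleophilic end of the dipole, reasoning that the trifluoroacetyl group would pull electron density away from N6, but in an azomethine imine such as this the nucleophilic end is the terminal nitrogen, N6. The forecaster judged that the alkyne would be only weakly polarised. It reasoned that the cyano group would withdraw inductively through one saturated carbon, and that C4 would carry negative charge slightly better. The forecaster argued that C1 would then be the slightly better site for attack by C9. The forecaster expected that path 1 would have the lower barrier by a small margin.

Unless the sentence names something else, read every energy as electronic energy at ωB97M-V/def2-TZVP on geometries from B3LYP-D3(BJ)/def2-SVP in the gas phase and every barrier as measured from the separated molecules. For the two barriers, the blind forecast that path 1 would have the lower barrier does not hold: the barrier in electronic energy above the separated molecules at ωB97M-V/def2-TZVP//B3LYP-D3(BJ)/def2-SVP in the gas phase on path 1, 14.8 kcal/mol, and that on path 2, 14.8 kcal/mol, are about the same.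

Let us now walk along each path to its saddle point, with two questions each time: how long are the new bonds, and how far have they come? Bond orders are Wiberg bond orders in the IAO basis, at B3LYP-D3(BJ)/def2-SVP. Take path 2 to begin with. Its optimised saddle point has lengths of 2.25 Å for C9-C4 and 2.37 Å for N6-C1 at the transition state of path 2. In terms of bond order, C9-C4 has covered 28% of the way to its product bond order, and N6-C1 has covered 20% of the way to its product bond order. Now turn to path 1, which has lengths of 2.27 Å for C9-C1 and 2.30 Å for N6-C4 at the transition state of path 1. On the bond orders of path 1, C9-C1 has covered 28% of the way to its product bond order, and N6-C4 has covered 21% of the way to its product bond order. The transition state is early in both paths.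

Let us return to your question of which carbon meets which end. Set side by side, the barrier in electronic energy above the separated molecules at ωB97M-V/def2-TZVP//B3LYP-D3(BJ)/def2-SVP in the gas phase of path 2 and that of path 1 lie 0.0 kcal/mol apart, which counts as about the same. Path 2 and path 1 lie too close to name a winner.

The two products deserve a glance as well: the reaction energy in electronic energy between the separate, relaxed molecules of the two sides at ωB97M-V/def2-TZVP//B3LYP-D3(BJ)/def2-SVP in the gas phase on path 1, -59.8 kcal/mol, and that on path 2, -60.3 kcal/mol, are about the same. One more look at the two saddle points closes the answer: the barrier in electronic energy above the separated molecules at B3LYP-D3(BJ)/def2-SVP in the gas phase on path 1, 8.9 kcal/mol, and that on path 2, 9.0 kcal/mol, are about the same.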